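`C=[CH:6][C:5](=[O:9])[C:4](C)=[C:3](N)N`

Both reactions share one skeleton and one set of bond changes. A vinyl group hangs on the ketone carbon C5 through C6, C5 carries the oxygen O9, and C5 is joined to C4, which is double-bonded to C3, the carbon with two amino groups. In each case the vinyl carbon C6 moves across from C5 to C3. The C3-C6 bond forms, the C5-C6 bond breaks, C3-C4 drops to a single bond, and C4-C5 rises to a double bond. What is left is a ketene with C3 as a saturated carbon holding the vinyl group and both amino groups. For the methyl member the whole step reads `C=[CH:6][C:5](=[O:9])[C:4](C)=[C:3](N)N>>C=[CH:6][C:3](N)(N)[C:4](C)=[C:5]=[O:9]`.

The one thing changed is the group on C4. One starting material, `C=[CH:6][C:5](=[O:9])[C:4](C)=[C:3](N)N`, has a methyl group there, and the other, `C=[CH:6][C:5](=[O:9])[C:4](O)=[C:3](N)N`, has a hydroxy group. C4 itself takes on no new partner and gives none up. It is the atom between C3 and C5, the two ends of the migration, and both of its bonds along the chain change order. What does a swap at that middle position do to the height of the barrier? Does it change how far the two bonds to C6 have come at the top? Where does each step end in energy?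

A word on conventions comes before any energy: unless something else is named, an energy here is an electronic energy at ωB97M-V/def2-TZVP on geometries from B3LYP-D3(BJ)/def2-SVP in the gas phase, and a barrier is counted from the minimum at the reactant end of the path. For the barrier, the calculation finds that going from the methyl member to the hydroxy member raises the barrier in electronic energy above the minimum at the reactant end of the path at ωB97M-V/def2-TZVP//B3LYP-D3(BJ)/def2-SVP in the gas phase by 8.9 kcal/mol, from 63.2 kcal/mol to 72.1 kcal/mol.

Now the transition state, where C3, C4, C5 and C6 make up a ring of four atoms and O9 stays outside it. On bookkeeping, bond orders are Wiberg bond orders in the IAO basis, at B3LYP-D3(BJ)/def2-SVP. The bonds to ask about are C3-C6 and C5-C6, each taken at the saddle point in both members. Set side by side, the two members are about the same in the mean share of their change in bond order that the two forming and breaking bonds have made, the share of its change in bond order that C3-C6 has made, the share of its change in bond order that C5-C6 has made and the synchronicity, all at the transition state. As for its place along the path, the transition state is central in both members.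

That leaves the ketene end of each step. There, the reaction energy in electronic energy between the minima at the two ends of the path at ωB97M-V/def2-TZVP//B3LYP-D3(BJ)/def2-SVP in the gas phase for the hydroxy member, 27.8 kcal/mol, is higher than that for the methyl member, 19.6 kcal/mol.

The barriers can also be read at the level of the geometries themselves. The methyl member has a 61.4 kcal/mol barrier in electronic energy above the minimum at the reactant end of the path at B3LYP-D3(BJ)/def2-SVP in the gas phase for the methyl member. The hydroxy member has a 71.6 kcal/mol barrier in electronic energy above the minimum at the reactant end of the path at B3LYP-D3(BJ)/def2-SVP in the gas phase for the hydroxy member.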